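The groups at the reacting atoms can be read straight off the drawing: `C/[C:2](=[N:3]\c1ccco1)[O:6][c:9]1ccccc1>>C[C:2]([N:3](c1ccco1)[c:9]1ccccc1)=[O:6]`.

The step drawn here, read from left to right, is a Chapman rearrangement.

On the left stands an aryl imidate, a single molecule built around C2. C2 carries a methyl group, and the double bond of the open chain runs from C2 to N3. N3 carries a furan ring, attached through the ring carbon next to the furan oxygen. O6 is the oxygen that ties C2 to a phenyl ring, and C9 is the phenyl carbon at the end of that link. The phenyl ring has no other substituent, and C9 bears no hydrogen.

On the right stands a tertiary amide, again a single molecule and an isomer of the one on the left. Its acyl part is an acetyl group, made up of C2, O6 and the methyl group.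

Two bonds form or break as drawn. C9-N3 is the new bond, joining the phenyl ring to the nitrogen that carries the furan ring. C9-O6 breaks, which takes the phenyl ring off the oxygen. Along the chain the drawing changes as well: C2-N3 drops to a single bond, and O6-C2 rises to a double bond. On the right, N3 has three carbon partners and O6 has one, C2.

For both reaction energies the reactant side's energy is taken off the product side's: a difference between the reactant and the product, each at its lowest located minimum; in this class one molecule becomes another; the geometries, the harmonic frequencies and the energies all come from one level, B3LYP-D3(BJ)/def2-SVP in the gas phase; 298.15 K, every species an ideal gas at 1 atm. The electronic reaction energy of this step, -14.1 kcal/mol, becomes -13.0 kcal/mol in free energy: the correction amounts to +1.1 kcal/mol. The entropy term alone comes to +0.7 kcal/mol: as many molecules leave as entered, and what changes is mostly vibration; beside the entropy term stands +0.4 kcal/mol of zero-point energy and thermal enthalpy. Class aside, over 14,077 computed steps in which one molecule becomes another, none larger than 26 non-hydrogen atoms, the middle one of the corrections is 0.0 kcal/mol; four in five stay between -1.7 kcal/mol and +2.8 kcal/mol; where no class is known, nothing is added to the electronic reaction energy; keep a margin of 2.8 kcal/mol. The 151 steps counted for this class have their median correction at +1.0 kcal/mol, and four in five of the corrections lie between +0.4 kcal/mol and +1.9 kcal/mol; this step lies inside that range. Knowing the class sharpens the estimate: add 1.0 kcal/mol to the electronic reaction energy of a further step to reach the one in free energy, margin 0.9 kcal/mol (how far that range reaches from its median); neither margin says how accurate a reaction energy is at this level: each measures the spread of the correction. Worked on this step, the rule by the count of molecules keeps -14.1 kcal/mol; computed: -13.0 kcal/mol; 1.1 kcal/mol apart, inside the count's margin of 2.8 kcal/mol. By the class's rule the estimate is -14.1 kcal/mol plus 1.0 kcal/mol, or -13.1 kcal/mol: a gap of 0.1 kcal/mol to the computed -13.0 kcal/mol, inside that rule's margin of 0.9 kcal/mol; the nearer estimate is the class's.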